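Put this step on the board and look at it the way the forecaster did, with nothing but the structures: `c1ccc([N+:5](=[CH2:8])[O-:1])cc1.C[Se][CH:6]=[CH2:2]>>C[Se][C@@H:6]1[O:1][N:5](c2ccccc2)[CH2:8][CH2:2]1`. On seeing them, the forecaster thought that O1 and C8 would add across the double bond of the other molecule and close a ring.

The step drawn here, read from left to right, is a 1,3-dipolar cycloaddition of a nitrone to an alkene. Partner A is `[CH2:8]=[N+:5]([O-:1])c1ccccc1`, which bears O1, N5 and C8, and partner B is `[CH2:2]=[CH:6][Se]C`, which bears C2 and C6.

Now read the drawing with me. N5 carries the phenyl ring, O1 and C8. The methylseleno group stands on C6, and C2 is the methylene end of the double bond. The product holds a five-membered ring of O1, N5, C8, C2 and C6. You can read two new bonds off the drawing, C8-C2 and O1-C6, and C8-N5 and C2-C6 each drops to a single bond.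

What would the groups do? The forecaster reasoned that the methylseleno group would polarize the alkene and make C2 the nucleophilic end. It argued that C6 could carry positive character, which selenium should stabilize through its lone pairs. To the forecaster, C8 would be the electrophilic end of the dipole and O1 the nucleophilic one. The forecaster expected C8-C2 to be noticeably the shorter contact at the transition state, and it expected O1 to stay well separated from C6.

How far along the path would the saddle point lie? Two sigma bonds should form from two pi bonds, and that should release a good deal of energy. The forecaster concluded that the transition state would come early, with both forming bonds still long.

And the barrier? It would reflect the loss of two pi systems against the gain of two sigma bonds. The phenyl group on N5 was thought to raise it, while the selenium of the alkene should compensate. The forecaster guessed a value for the barrier and for each of the two lengths.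

Now to the calculation, one item at a time. Take the new carbon-carbon bond: the optimised structure has a C8-C2 distance of 2.09 Å at the transition state. The forecast of 2.18 Å for C8-C2 was 0.09 Å too long, which counts as a hit.

And the carbon-oxygen bond? In the same structure you find an O1-C6 distance of 2.34 Å. The forecast of 2.38 Å for O1-C6 was 0.04 Å too long, which counts as a hit. The finished ring has a C8-C2 distance of 1.54 Å at the product end of the path and an O1-C6 distance of 1.43 Å.

How far have the bonds come at the saddle point? Before you read any bond order, one convention: charges are IAO charges and bond orders are Wiberg bond orders in the IAO basis, at B3LYP-D3(BJ)/def2-SVP. The structure carries a C8-C2 bond order of 0.44 at the transition state and an O1-C6 bond order of 0.26. The bonds already present in the partners stand at a C8-N5 bond order of 1.32, a C2-C6 bond order of 1.51 and an N5-O1 bond order of 1.21. C8-C2 has made 45% of its change in bond order, and O1-C6 has made 27% of its change in bond order. Set those two bonds side by side and you get a synchronicity of 0.75 at the transition state. On average the two forming bonds stand at 36% of their change in bond order at the transition state. The blind forecast that the transition state would be early holds: the saddle point is early.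

Where does the charge go? Partner B has given up 0.07 e of charge at the transition state, and partner A has taken up 0.07 e of charge at the transition state. For the frontier orbitals, the gap from the HOMO of partner A to the LUMO of partner B at B3LYP-D3(BJ)/def2-SVP, 6.1 eV, is larger than the gap from the HOMO of partner B to the LUMO of partner A at B3LYP-D3(BJ)/def2-SVP, 4.1 eV.

Now the energies. What follows is electronic energy at ωB97M-V/def2-TZVP on geometries from B3LYP-D3(BJ)/def2-SVP in the gas phase, with each barrier counted from the separated molecules, wherever nothing else is named. The path computed for this step runs through the endo saddle point. Across the whole step the calculation gives a reaction energy of -39.7 kcal/mol in electronic energy between the separate, relaxed molecules of the two sides at ωB97M-V/def2-TZVP//B3LYP-D3(BJ)/def2-SVP in the gas phase.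

What does it cost to reach the saddle point? The electronic distortion energy of partner A at B3LYP-D3(BJ)/def2-SVP in the gas phase, 11.9 kcal/mol, is larger than that of partner B, 8.6 kcal/mol. Against that stands an electronic interaction energy of -18.4 kcal/mol between the two distorted partners at the transition state at B3LYP-D3(BJ)/def2-SVP in the gas phase. The 11.9 kcal/mol of electronic energy to distort partner A, the 8.6 kcal/mol of electronic energy to distort partner B and the electronic interaction energy of -18.4 kcal/mol between them add up to the barrier of 2.1 kcal/mol in electronic energy above the separated molecules at B3LYP-D3(BJ)/def2-SVP in the gas phase.

How high is the barrier at the top level used here? The answer is a 9.3 kcal/mol barrier in electronic energy above the separated molecules at ωB97M-V/def2-TZVP//B3LYP-D3(BJ)/def2-SVP in the gas phase. The blind forecast of 13.0 kcal/mol for the barrier in electronic energy above the separated molecules at ωB97M-V/def2-TZVP//B3LYP-D3(BJ)/def2-SVP in the gas phase was 3.7 kcal/mol too high.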